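Read the groups straight off the drawing: `C[CH2:6][CH:8](O)[N:9](O)[CH:2]=O>>O/[N:9]=[CH:8]/O.C[CH2:6][CH:2]=O`. The steps of one class all share one pattern of changing bonds between the same elements; in this step a carbon-carbon bond forms, a carbon-carbon bond breaks, a carbon-nitrogen bond breaks and a carbon-nitrogen single bond becomes a double bond; the members are steps that start from one molecule, taken from two public data sets and computed anew. In the steps of one class the same bonds change and the same ones share an atom; the members have at most 10 non-hydrogen atoms.

The reactant is an open chain with nitrogen N9 at its centre. N9 carries three groups: a hydroxyl group, a formyl group whose carbon is C2, and the carbon C8. C8 bears one hydrogen, a second hydroxyl group and an ethyl group, and C6 is the methylene carbon of that ethyl group, the one joined to C8. C2 bears its hydrogen and its doubly bonded oxygen. In the reactant, C6 and C2 stand at the two ends of a chain that runs through C8 and N9. One molecule goes in and two come out. Two bonds break, C8-C6 and N9-C2, and one bond forms, C6-C2. C8-N9 rises to a double bond. At the saddle point, C6, C8, N9 and C2 form a ring of four atoms. One product is propanal, in which the new C6-C2 bond puts the ethyl group on the formyl carbon. The other product is a small molecule built on the new double bond: C8 now bears a hydrogen and a hydroxyl group, and N9 bears a hydroxyl group alone.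

Both barriers are electronic energies in the gas phase, counted from the minimum at the reactant end of the path, on geometries from B3LYP-D3(BJ)/def2-SVP. This step's barrier reads 86.6 kcal/mol at M06-2X/def2-TZVP and 86.2 kcal/mol at ωB97M-V/def2-TZVP, a move by -0.4 kcal/mol. Among the 162 steps of its class computed alike the median move is -0.3 kcal/mol; between -1.4 kcal/mol and +1.0 kcal/mol lie eight of ten: this step lies inside that span. The class's median move is small, -0.3 kcal/mol, so it is the allowance that counts; what carries over to a next step computed alike is the barrier at M06-2X/def2-TZVP plus the class's median, with an allowance of 1.3 kcal/mol, as an estimate of the barrier at ωB97M-V/def2-TZVP: it held in eight of ten or more of these steps. Taken as it is, this step's barrier at M06-2X/def2-TZVP misses the one at ωB97M-V/def2-TZVP by 0.4 kcal/mol; with the median added the sum reads 86.3 kcal/mol and misses by 0.1 kcal/mol: within the allowance. The 162 steps counted include this step.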